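I start with what the forecaster had. It could see the structures, the bonds that change, the level and the medium. It could see no number of the calculation. I put the step down as drawn: `C[Si](C)(C)C[C@@H:9]1[CH:5]=[CH:6][CH2:3][O:1][S@@:8]1=O>>C[Si](C)(C)C/[CH:9]=[CH:5]/[CH:6]=[CH2:3].O=[S:8]=[O:1]`. The step drawn here, read from left to right, is a retro-hetero-Diels-Alder loss of sulfur dioxide from a sultine to a diene.

I read the structures. The ring as drawn has six atoms: S8, C9, C5, C6, C3 and O1. S8 also carries a doubly bonded oxygen. C9 also carries the trimethylsilylmethyl group. C5-C6 is the ring double bond. C9-S8 and C3-O1 break. C5-C6 drops to a single bond. C9-C5 and C6-C3 each rise to a double bond. O1-S8 gains double-bond character, and sulfur dioxide leaves.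

Now the forecaster's line of thought. The forecaster reasoned that positive character would develop on C9 as C9-S8 stretched. It expected the silicon one carbon away to stabilise that character. It thought this help should trim the barrier. The forecaster assumed that a carbon-sulfur bond was intrinsically longer and weaker than a carbon-oxygen bond. It expected C9-S8 to stretch considerably more than C3-O1. The forecaster reasoned that losing a very stable small molecule and gaining conjugation would pull the transition state toward the reactant side. It still expected both ring bonds to be substantially stretched. The forecaster concluded that the transition state would be central. It guessed one figure for the barrier and one length for each breaking bond.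

I turn to the calculation and fix the convention for energies. Unless something else is named, an energy here is an electronic energy with zero-point energy at M06-2X/def2-TZVP on geometries from B3LYP-D3(BJ)/def2-SVP in the gas phase, and a barrier is counted from the minimum at the reactant end of the path. I look at the path itself. The path has a single stage. I want the height of the climb now. The calculation gives a barrier in electronic energy with zero-point energy above the minimum at the reactant end of the path at M06-2X/def2-TZVP//B3LYP-D3(BJ)/def2-SVP in the gas phase that comes to 24.9 kcal/mol. The blind forecast of 22.0 kcal/mol for the barrier in electronic energy with zero-point energy above the minimum at the reactant end of the path at M06-2X/def2-TZVP//B3LYP-D3(BJ)/def2-SVP in the gas phase was 2.9 kcal/mol too low. I note the two ends as well, with a 4.1 kcal/mol reaction energy in electronic energy with zero-point energy between the minima at the two ends of the path at M06-2X/def2-TZVP//B3LYP-D3(BJ)/def2-SVP in the gas phase.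

Next comes the geometry. I take the carbon-sulfur bond. I find C9-S8 at 1.87 Å at the reactant end of the path and C9-S8 at 2.39 Å at the transition state. The forecast of 2.55 Å for C9-S8 was 0.16 Å too long. I move to the oxygen end. The optimised structures have C3-O1 at 1.43 Å at the reactant end of the path and C3-O1 at 1.85 Å at the transition state. The forecast of 1.98 Å for C3-O1 was 0.13 Å too long, which counts as a hit.

Lengths alone leave one question open. How far has each bond come at the saddle point? I need a measure for that: by bond order is meant the Wiberg bond order in the IAO basis, by charge the IAO charge, at B3LYP-D3(BJ)/def2-SVP. I begin with the bonds of the diene part, which carry a bond order of 1.35 for C9-C5 at the transition state, a bond order of 1.35 for C6-C3 and a bond order of 1.48 for C5-C6. The sulfur-oxygen bond in the ring shows a bond order of 1.07 for O1-S8. I come back to the breaking pair. The bond order of C3-O1 at the transition state, 0.49, is larger than that of C9-S8, 0.36. On the scale from one end of the path to the other, C9-S8 stands at 59% of its change in bond order at the transition state. For the oxygen end, C3-O1 stands at 49% of its change in bond order. I take the mean of the pair. On average the two breaking bonds stand at 54% of their change in bond order. The blind forecast that the transition state would be central holds: the saddle point is central.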